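Start with what the drawing shows. The alkene `C[C:7](C)=[CH2:8]` carries two methyl groups on C7, and C8 is a plain methylene end. Its partner `O=[CH:4][NH:6]O` has a formyl carbon, C4, bonded to an oxygen, a hydrogen and the nitrogen N6. N6 in turn bears a hydrogen and a hydroxyl group. In the product `C[C:7](C)([CH:4]=O)[CH2:8][NH:6]O` the formyl group sits on C7, which now has four carbon neighbours, and N6 sits on C8 with its hydroxyl group still attached.

Setting the two drawings side by side gives the list of changes. C7-C4 forms. C8-N6 forms. N6-C4 breaks. C7-C8 drops to a single bond. The four reacting atoms make a ring of four at the saddle point, and nothing else in either molecule is touched.

What would one guess from the structures alone? The forecaster reasoned that the two methyl groups should let C7 carry positive charge. It reasoned that N6 should act as the nucleophilic end of its molecule and C4 as the electrophilic end. The forecaster pictured N6 taking hold of the open methylene carbon while C7 would turn cation-like, and it thought that C4 would close onto C7 with the greater distance still to go. It also expected the two methyl groups around the coming quaternary carbon to hold C4 off. For the energy, the forecaster argued that a four-membered ring with no catalyst should be costly, and it held that cutting a strong amide bond would add to the price.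

Now the geometry of the saddle point. The calculation gives 1.88 Å for C7-C4 and 2.04 Å for C8-N6 and 1.54 Å for N6-C4 at the transition state. For the bond to nitrogen, the forecast of 2.05 Å for C8-N6 came out 0.01 Å too long, which counts as a hit. For the bond to the formyl carbon, the forecast of 2.30 Å for C7-C4 came out 0.42 Å too long.

Distances to different elements are awkward to weigh against each other, and bond orders are the next thing to ask for. A word on what they mean here: the charges are IAO charges and the bond orders are of Wiberg's kind, in the IAO basis, at B3LYP-D3(BJ)/def2-SVP on the data set's geometries. The calculation finds a C7-C4 bond order of 0.51 at the transition state and a C8-N6 bond order of 0.39, while the amide bond keeps an N6-C4 bond order of 0.84. The alkene bond shows a C7-C8 bond order of 1.28. As shares of each bond's own change, C7-C4 stands at 52% of its change in bond order, and C8-N6 stands at 38% of its change in bond order. For the bond that is being given up, N6-C4 stands at 34% of its change in bond order. Comparing it with the new carbon-carbon bond, C7-C4 is further along than N6-C4 at the transition state. On the two new bonds against each other: the blind forecast that C8-N6 would be further along than C7-C4 at the transition state has the numbers leaning against it: they put C7-C4 ahead, though not by enough on every measure for a firm call. As for where the saddle point stands between the two sides, this is a central transition state.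

Does C7 look like a cation there? The calculation puts -0.05 e on C7 at the transition state and -0.10 e on C8. So it does not bear out the forecaster's guess that C7 would turn cation-like. On the other partner it puts 0.26 e on C4 and -0.16 e on N6.

That leaves the price. For what comes next, energies are given in electronic energy at B3LYP-D3/TZVP in the gas phase, unless something else is named, and a barrier is counted from the separate reactants, each as the data set optimised it on its own. The energies are the RGD1 data set's own, at B3LYP-D3/TZVP; the set assigned the saddle point to this reaction with a trained classifier and reports no path followed from it at a DFT level; bond orders and charges are ours, at B3LYP-D3(BJ)/def2-SVP on the data set's geometries. The calculation gives a barrier of 47.7 kcal/mol in electronic energy at B3LYP-D3/TZVP in the gas phase (above the separate reactants, each as the data set optimised it on its own). On that number, the blind forecast of 58.0 kcal/mol for the barrier in electronic energy at B3LYP-D3/TZVP in the gas phase (above the separate reactants, each as the data set optimised it on its own) came out 10.3 kcal/mol too high. Between the two sides the calculation gives a reaction energy of -6.6 kcal/mol in electronic energy at B3LYP-D3/TZVP in the gas phase (between the molecules of the two sides, each as the data set optimised it on its own). For the way back it gives a 54.4 kcal/mol reverse barrier in electronic energy at B3LYP-D3/TZVP in the gas phase (above the product as the data set optimised it on its own).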